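`C/[N+:9]([CH2-:5])=[CH:6]\C#N.C1CC1[C:7]#[CH:4]`

Two carbon-carbon bonds have to be made: C6-C4 forms and C5-C7 forms. No bond between heavy atoms is broken outright. The whole change reads `C/[N+:9]([CH2-:5])=[CH:6]\C#N.C1CC1[C:7]#[CH:4]>>C[N:9]1[CH2:5][C:7](C2CC2)=[CH:4][C@@H:6]1C#N`. One partner, `C/[N+:9]([CH2-:5])=[CH:6]\C#N`, has a positively charged nitrogen N9 that carries a methyl group and stands between two carbon ends. One end is the methylene carbon C5, drawn with the negative charge. The other end is C6, which bears one hydrogen and the cyano group. The second partner, `C1CC1[C:7]#[CH:4]`, is a terminal alkyne. C4 is its unsubstituted end and C7 carries the cyclopropyl ring. In the product `C[N:9]1[CH2:5][C:7](C2CC2)=[CH:4][C@@H:6]1C#N` the atoms N9, C5, C7, C4 and C6 make up a five-membered ring. The cyclopropyl group remains on C7, the cyano group remains on C6, and C6 has become a stereocentre. The triple bond C4-C7 drops to a double bond inside this ring, and the double bond C6-N9 drops to a single bond.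

The structures leave several questions open. Does the ring close in one stage, or is there a halt on the way? Where on the path does the transition state lie? Which of the two new bonds has come further there? How high is the barrier?

Some conventions are needed to follow the path: bond orders are Wiberg bond orders in the IAO basis and charges are IAO charges, and what follows is electronic energy at B3LYP-D3(BJ)/def2-SVP in the gas phase wherever nothing else is named, with each barrier counted from the complex of the two partners.

The walk begins at the reactant end, and the things to look at are the two gaps between the carbon ends of the two partners. In the calculation, at 2% of the stretch of the path in which the bonds change the electronic energy at B3LYP-D3(BJ)/def2-SVP in the gas phase is 3.4 kcal/mol above the complex of the two partners, with C6-C4 at 2.77 Å (bond order 0.05), C5-C7 at 2.79 Å (0.06).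

The next thing to look for is the top of the energy profile. The search for the saddle point finds that the transition state lies at 34% of the stretch of the path in which the bonds change. There, at 34% of the stretch of the path in which the bonds change the electronic energy at B3LYP-D3(BJ)/def2-SVP in the gas phase is 7.4 kcal/mol above the complex of the two partners, with C6-C4 at 2.44 Å (bond order 0.22), C5-C7 at 2.36 Å (0.25). On its character, judged by how far the bond changes have come, the transition state is early. As for the two new bonds, at the transition state, C5-C7 and C6-C4 are about equally far along.

Beyond the top, the same two distances and their bond orders remain the quantities to watch, now beside the energy. On the product side of the saddle point, at 51% of the stretch of the path in which the bonds change the electronic energy at B3LYP-D3(BJ)/def2-SVP in the gas phase is 2.5 kcal/mol above the complex of the two partners, with C6-C4 at 2.25 Å (bond order 0.45), C5-C7 at 2.12 Å (0.51). The midpoints of the two bond changes can be located separately: C5-C7 reaches half of its change at 51% of the stretch of the path in which the bonds change, and C6-C4 reaches half of its change at 54% of that stretch. On the question of a halt, the path runs in one stage.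

What remains is the height of the climb. The path's own top corresponds to a 7.4 kcal/mol barrier in electronic energy above the complex of the two partners at B3LYP-D3(BJ)/def2-SVP in the gas phase. A single-point energy on the same geometries yields an 8.4 kcal/mol barrier in electronic energy above the complex of the two partners at ωB97M-V/def2-TZVP//B3LYP-D3(BJ)/def2-SVP in the gas phase.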